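Describe the bond changes, the transition state and the energies of the step `CC1(C)CN[c:10]2c1cc(C(=O)N1Cc3ccccc3C1)[c:6]([O:1][CH2:7][CH:3]=[CH2:4])[cH:8]2>>CC1(C)CN[C:10]2=C1C=C(C(=O)N1Cc3ccccc3C1)[C:6](=[O:1])[C@@H:8]2[CH2:4][CH:3]=[CH2:7]`.

In the reactant, O1 joins the ring carbon C6 to an allyl chain: C7 is the methylene bonded to O1, C3 is the middle carbon, and C4 is the methylene end of the double bond. C6 has two ring neighbours: C8, which carries a hydrogen, and a ring carbon that bears the amide group. Beyond C8 lies C10, which carries the amine nitrogen of the fused ring.

In the product, C8 carries its hydrogen and the chain, now bonded through C4, and C6 is a ketone carbon. C4-C8 forms and C7-O1 breaks. O1-C6 becomes a double bond and C3-C7 becomes double, while C4-C3, C6-C8 and C8-C10 each drop to a single bond.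

The drawing shows a Claisen rearrangement of an allyl aryl ether.

This reading leaves open questions that the drawings cannot answer. How long are the forming and the breaking bond at the saddle point? How far has each bond in the ring and in the chain moved from its drawn order there?

Take the breaking bond: the optimised structures give C7-O1 of length 1.44 Å at the reactant end of the path and a C7-O1 distance of 2.05 Å in the transition structure. For the new bond, the computation shows a C4-C8 distance of 2.16 Å in the transition state and a C4-C8 distance of 1.56 Å at the path's end.

Now the bond orders: Wiberg bond orders stem from GFN2-xTB. The forming and the breaking bond show a bond order of 0.35 for C4-C8 in the transition state and a bond order of 0.34 for C7-O1. Around C6 and C8, the computed values are a bond order of 1.19 for C6-C8, a bond order of 1.23 for C8-C10 and a bond order of 1.40 for O1-C6. The allyl chain has a bond order of 1.47 for C3-C7 and a bond order of 1.46 for C4-C3.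

What remains is the energy: how high does the barrier lie, and where does the step finish? For these two answers, the scale is gas-phase electronic energy, from the minimum at the start of the path, save where noted. The neural network potential OrbMol v2 gave both geometries and energies.

The climb comes out as a barrier of 34.9 kcal/mol. The step closes with a reaction energy of 7.6 kcal/mol, from one end of the path to the other. The path was traced from one initial conformer. The potential was built to copy ωB97M-V/def2-TZVPD. To agree with DFT on similar steps, the energy of the saddle point was lowered by three tenths of a kcal/mol.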